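Which groups sit on the carbons of the double bond in `C[C:3](C)=[CH:8][N+](=O)[O-]`? C3 carries two methyl groups and bears no hydrogen. C8 carries one hydrogen and a nitro group, whose nitrogen is bonded directly to C8. The two methyl groups on C3 are alike, so the alkene has no cis or trans form.

What does the partner bring to these carbons? In `[O:1]=[C:6]([O:4][OH:9])c1ccc(F)cc1`, C6 stands on a benzene ring with a fluorine at the para position. C6 is double-bonded to O1 and single-bonded to O4. From O4 the chain runs on to O9, which bears H9 and nothing else.

What is the reaction as drawn? It is `C[C:3](C)=[CH:8][N+](=O)[O-].Fc1ccc([C:6](=[O:1])[O:4][OH:9])cc1>>C[C:3]1(C)[C@@H:8]([N+](=O)[O-])[O:9]1.Fc1ccc([C:6]([OH:1])=[O:4])cc1`.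

As drawn, from left to right, this step is an epoxidation of an alkene by a peracid (the Prilezhaev reaction).

Which bonds change at the alkene? O9 is the oxygen that reaches the carbons: C3-O9 forms, C8-O9 forms, and C3-C8 drops to a single bond.

Which bonds change in the peracid? O9-O4 breaks and O9-H9 breaks. H9 moves over to the carbonyl oxygen, where H9-O1 forms. C6-O1 drops to a single bond, and O4-C6 rises to a double bond. The methyl groups, the nitro group and the fluorinated ring are drawn alike on both sides.

What is new in the products? `C[C:3]1(C)[O:9][C@@H:8]1[N+](=O)[O-]` has a three-membered ring of C3, C8 and O9, and C8 is now a stereocentre, drawn with one configuration. `[O:4]=[C:6]([OH:1])c1ccc(F)cc1` is a carboxylic acid, with the former H9 on O1 and O4 as its carbonyl oxygen.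

Barriers from the separated molecules, in electronic energy, in the gas phase, on geometries optimised at B3LYP-D3(BJ)/def2-SVP. -4.8 kcal/mol: by so much this step's barrier moves from M06-2X/def2-TZVP, 30.8 kcal/mol, to ωB97M-V/def2-TZVP, 26.0 kcal/mol. Among the 176 steps of its class computed alike the median move is -3.9 kcal/mol; between -4.4 kcal/mol and -3.1 kcal/mol lie eight of ten: this step lies under the lower end of that span. In eight of ten or more of these steps the class's median, added to the barrier at M06-2X/def2-TZVP, gave the barrier at ωB97M-V/def2-TZVP to within 0.8 kcal/mol: on a next step of the class computed alike allow for that much. This step's own sum, 26.9 kcal/mol, misses its barrier at ωB97M-V/def2-TZVP by 0.9 kcal/mol: more than the allowance; taken as it is, the barrier at M06-2X/def2-TZVP misses that at ωB97M-V/def2-TZVP by 4.8 kcal/mol; this step is itself among the 176 steps counted.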